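How high is the barrier when an aryl group passes from a borate to a cationic palladium centre?

The step runs as follows: `[Pd+:1](<-[P:5](C(C)(C)C)(C(C)(C)C)C(C)(C)C)([c:3]1cnc2c(nc([nH]2)-c2ccc(OC)cc2)c1NC[C@H]1CNCCC1)<-[OH:4][B-:6](O)([c:2]1ccc(cc1)F)O>>[Pd:1]([c:3]1cnc2c(c1NC[C@H]1CNCCC1)nc(-c1ccc(cc1)OC)[nH]2)([c:2]1ccc(F)cc1)(<-[P:5](C(C)(C)C)(C(C)(C)C)C(C)(C)C)<-[OH:4][B:6](O)O`

What happens here is a transmetalation from boron to palladium. Pd1 carries the phosphine through P5, a heteroaryl group through C3, and the borate through O4. P5 belongs to tri-tert-butylphosphine. The heteroaryl group is a fused pair of nitrogen-bearing rings, with a para-methoxyphenyl group on its outer ring and a piperidinylmethylamino group beside C3. B6 carries O4, hydroxyl groups and, through C2, a para-fluorophenyl group. The drawing leaves it out, but C2 bridges B6 and Pd1 from the start. Pd1-C2 forms and C2-B6 breaks. OrbMol v2 (a neural network potential) gave both geometries and energies.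

The forecaster, given only the drawing, read Pd1 as a cationic centre with an open site, held clear by the tert-butyl groups on P5. It judged that the oxygen link through O4 and the approach of C2 to the metal were already paid for, and that only a shift round the ring of Pd1, O4, B6 and C2 remained. The anionic borate made C2 a good nucleophile, with the para fluorine taking little away, and the forecaster therefore called the step easy. Against this it set the need for C2 to end opposite the strong donor P5 and the press of the tert-butyl groups on the incoming aryl. It also judged the link through O4 loose, with the heteroaryl group on C3 pulling on it from the far side. The collapse of charge separation in the starting ion pair toward a neutral product led it to place the saddle point early to middling, with a barrier of moderate height, the forming bond only somewhat stretched beyond its final length and the breaking bond clearly extended.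

The measure is gas-phase electronic energy, from the starting form. The calculation finds a barrier of 10.9 kcal/mol. The barrier comes from a single initial conformer. The guess of 9.5 kcal/mol for the barrier proved 1.4 kcal/mol too low. The end minus the start comes to -0.7 kcal/mol, and the two count as level. The potential approximates ωB97M-V/def2-TZVPD.

Turning to the geometry, at the outset Pd1-C2 is 2.35 Å, at the top 2.14 Å, at the finish 2.03 Å. On the forming bond at the transition state the forecaster said 2.20 Å, which is 0.06 Å too long. C2-B6 goes from 1.65 Å at the outset to 2.00 Å at the top. The guess for the breaking bond at the transition state, 1.85 Å, came out 0.15 Å too short. The angle Pd1-C2-B6 runs from 84° at the outset to 76° at the top. The total of the angles between the oxygens at B6 reads 343° at the top, against 329° at the outset and 360° at the finish. At the top Pd1-P5 measures 2.40 Å; it is 2.34 Å at the outset and 2.48 Å at the finish. Pd1-C3 runs from 1.98 Å at the outset to 1.98 Å at the top and to 1.99 Å at the finish. At the top C2 stands opposite P5, and O4 opposite C3. No further arrangement of the groups round palladium was computed.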